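In `C/[CH:5]=[CH:7]/[CH2:3][CH2:6]/[CH:9]=[CH:2]/c1ccc(F)cc1` a methyl group sits on C5 and a fluorophenyl group on C2, the outer ends of the two double bonds C5-C7 and C9-C2. The inner alkene carbons C7 and C9 carry one hydrogen each, and each is joined to a methylene carbon, C7 to C3 and C9 to C6, with C3-C6 the single bond between those two methylenes. Six carbons thus make up the reacting chain, and its two ends are the carbons that bear the substituents.

The reaction as drawn, `C/[CH:5]=[CH:7]/[CH2:3][CH2:6]/[CH:9]=[CH:2]/c1ccc(F)cc1>>C[C@H:5]([CH:7]=[CH2:3])[C@@H:2](c1ccc(F)cc1)[CH:9]=[CH2:6]`, forms C5-C2 and breaks C3-C6. C7-C3 and C6-C9 each rise to a double bond, while C5-C7 and C9-C2 each drop to a single bond. In each product C5 holds the methyl group and C2 the fluorophenyl group, these two carbons are bonded to each other, and C3 and C6 have become the methylene ends of two vinyl groups. The same bonds change on both paths, which go by the names chair and boat, after the shape of the ring of six reacting atoms at the transition state. The chair path ends in `[CH2:6]=[CH:9][C@H:2](c1ccc(F)cc1)[C@@H:5](C)[CH:7]=[CH2:3]` and the boat path in `[CH2:3]=[CH:7][C@@H:5](C)[C@H:2]([CH:9]=[CH2:6])c1ccc(F)cc1`, two diastereomers drawn with opposite configuration at C5.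

The forecaster reasoned that the chair would keep the two allyl fragments staggered. It argued that the boat would set them face to face, with C7 and C9 eclipsed and pushed close together. The forecaster thought that the fluorophenyl group would act alike in both arrangements and that the methyl group would behave likewise. The forecaster expected that the chair path would have the lower barrier. It judged that the gap would be the usual margin for open-chain rearrangements of this kind.

What follows is electronic energy at ωB97M-V/def2-TZVP on geometries from B3LYP-D3(BJ)/def2-SVP in the gas phase, with each barrier counted from the reactant at its lowest located minimum, wherever nothing else is named. On the ordering of the two paths, the blind forecast that the chair path would have the lower barrier holds: the barrier in electronic energy above the reactant at its lowest located minimum at ωB97M-V/def2-TZVP//B3LYP-D3(BJ)/def2-SVP in the gas phase on the chair path, 39.4 kcal/mol, is lower than that on the boat path, 47.7 kcal/mol. The blind forecast of 6.0 kcal/mol for the gap by which the chair path would lie below the other, both barriers taken in electronic energy above the reactant at its lowest located minimum at ωB97M-V/def2-TZVP//B3LYP-D3(BJ)/def2-SVP in the gas phase, came out 2.3 kcal/mol too small. In the calculation, the barrier in electronic energy above the reactant at its lowest located minimum at ωB97M-V/def2-TZVP//B3LYP-D3(BJ)/def2-SVP in the gas phase of the boat path lies 8.3 kcal/mol above that of the chair path, and the chair path is favoured over the boat path, of the paths computed. A second set of barriers comes from the geometry calculations themselves: the barrier in electronic energy above the reactant at its lowest located minimum at B3LYP-D3(BJ)/def2-SVP in the gas phase on the chair path, 34.0 kcal/mol, is lower than that on the boat path, 39.7 kcal/mol. Past the saddle points lie the two products, and the reaction energy in electronic energy between the reactant and the product, each at its lowest located minimum at ωB97M-V/def2-TZVP//B3LYP-D3(BJ)/def2-SVP in the gas phase on the chair path, 4.8 kcal/mol, and that on the boat path, 5.0 kcal/mol, are about the same.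

What do the two saddle points look like? The optimised chair structure has lengths of 2.16 Å for C5-C2 and 2.25 Å for C3-C6 at the chair transition state. Its boat counterpart shows lengths of 2.34 Å for C5-C2 and 2.42 Å for C3-C6 at the boat transition state. The bond orders are of Wiberg's kind, in the IAO basis, at B3LYP-D3(BJ)/def2-SVP. How far has each bond travelled by then? Set side by side, the share of its change in bond order that C5-C2 has made at the chair transition state, 45%, is larger than that at the boat transition state, 36%, and the share of its change in bond order that C3-C6 has made at the boat transition state, 73%, is larger than that at the chair transition state, 65%. C3-C6 is further along than C5-C2 at the boat transition state. Along the reaction coordinate, the transition state is central in both paths.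

Does the C3-C6 distance at the transition state go along with the barrier in this pair?

In this pair the lower barrier in electronic energy above the reactant at its lowest located minimum at ωB97M-V/def2-TZVP//B3LYP-D3(BJ)/def2-SVP in the gas phase goes with the shorter C3-C6 distance at the transition state.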